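Which groups sit on or next to the reacting atoms can be read straight from the drawn reaction: `C[C:2]1=[C:7](C)[N:1](c2ccccc2)[C:8](=[O:4])[C:5]1=O>>C[C:2](/[C:7](C)=[N:1]/c1ccccc1)=[C:5]=O.[C-:8]#[O+:4]`. The reactant `C[C:2]1=[C:7](C)[N:1](c2ccccc2)[C:8](=[O:4])[C:5]1=O` is a five-membered ring of four carbons and one nitrogen, and none of the ring atoms carries hydrogen. N1 carries a phenyl group and is bonded to C7 and to C8. C7 and C2 each carry a methyl group and are joined by the ring's carbon-carbon double bond. C8 and C5 are neighbouring carbonyl carbons: C8 carries O4 and stands next to N1, while C5 carries the second carbonyl oxygen and stands next to C2. The reacting atoms therefore bear three substituents beyond the two carbonyl oxygens: a phenyl group on the nitrogen and a methyl group on each of the two carbons of the ring double bond. As drawn, from left to right, this step is a loss of carbon monoxide from a pyrrole-2,3-dione to an imidoylketene.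

The imidoylketene `C[C:2](=[C:5]=O)/[C:7](C)=[N:1]/c1ccccc1` and carbon monoxide `[C-:8]#[O+:4]` are the two products. Two bonds break: N1-C8 and C8-C5. The atoms C8 and O4 leave the ring as a separate molecule, and C8-O4 rises to a triple bond; as drawn, C8 there carries a formal negative charge and O4 a formal positive charge. In the other product, N1-C7 rises to a double bond, and the phenyl group stays on N1. C5-C2 rises to a double bond as well, and C5 keeps its oxygen, which gives the ketene unit of C2, C5 and that oxygen in a row. C2-C7 drops to a single bond and links the two double-bonded units, with a methyl group still on C2 and another still on C7. No new bond appears between atoms that were apart in the reactant: every bond of the two products joins atoms already bonded to each other. Counted around the ring, all five of its bonds change, two by breaking and three in order, and no hydrogen moves. One closed ring goes in; an open chain running through C5, C2, C7 and N1 comes out, along with a free diatomic molecule.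

Counted from the minimum at the reactant end of the path, the energies are electronic, at B3LYP-D3(BJ)/def2-SVP in the gas phase; how far a bond has come is measured by the share made of its change in Wiberg bond order from end to end of the path. 45.4 kcal/mol up to the saddle point, +36.0 kcal/mol from end to end of the path. At the saddle point N1-C8 measures 2.16 Å (bond order 0.26) and C8-C5 measures 2.31 Å (bond order 0.21). On the mean the two breaking bonds have come 77% of their way at the saddle point; the 49 steps of its class computed alike show a median of 75%, eight of ten between 71% and 78%: this step lies at the upper edge of that span, within a point of its end. Halved at the median of their reaction energies, +39.7 kcal/mol, these steps show a median of 73% at the saddle points of the less uphill half and of 75% in the other half: in this class the bonds have come less far at the saddle points of the less uphill steps; this step is of the less uphill half. The 87 classes computed alike, cut in three by their median reaction energies: in the most downhill third (-107.9 kcal/mol to -31.5 kcal/mol) the classes' saddle points lie at a median of 27%, in the middle third at 39%, in the third at the uphill end (-9.5 kcal/mol to +39.7 kcal/mol) at 51%; this step's class, at +39.7 kcal/mol, is of the last third; for related steps textbooks know this direction, the more downhill the earlier the saddle point, as the Hammond postulate. A next step of this step's class has 4 points to allow for around the class's median: eight of ten or more of its steps keep within that; less far the less uphill that next step is. With the geometries unchanged, a better level, ωB97M-V/def2-TZVP, gives this step a reaction energy of +27.9 kcal/mol. At ωB97M-V/def2-TZVP the median reaction energy for this step's class would be about +31 kcal/mol in place of +39.7 kcal/mol.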